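Student: Which bonds change when `[CH2:4]=[C:8]=[C:1](C)[C:6]([CH3:5])(N)N` is taken over two computed steps to a cyclobutene, and how high do the saddle points stand?

Tutor: In step 1 C5-C8 forms and C5-C6 breaks. Let us read that off the drawing with its labels, `C[C:1]([C:6](N)(N)[CH3:5])=[C:8]=[CH2:4]`. C6 is a saturated carbon that carries two amino groups, the methyl carbon C5 and C1. C1 carries a methyl group of its own and is doubly bonded to C8. C8 is doubly bonded in turn to the methylene carbon C4, which gives three carbons in a row with two cumulated double bonds, an allene. Count from C5 over C6 and C1 to C8: four atoms. At the saddle point the reacting atoms form a ring of four atoms, and these are the four.

What does this leave behind? The product is `C=C(C)C(C)=C(N)N`, with labels `C[C:1](=[C:6](N)N)[C:8](=[CH2:4])[CH3:5]`. In the reactant C5 is bonded to C6; in the product it is bonded to C8. C6 now has three neighbours: its two amino groups and C1. C6-C1 rises to a double bond, and C1-C8 drops to a single bond. The double bond between C8 and C4 is drawn on both sides. What is left is a diene. One of its double bonds has the diamino carbon C6 as its terminus, the other has the methylene carbon C4, and C1 and C8 sit in the middle, each with a methyl group.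

How high is the saddle point between these two structures? What is given here are electronic energies, without zero-point or thermal corrections, at B3LYP-D3/TZVP in the gas phase, and a barrier counts from the molecule before its step, optimised on its own. The energies are the RGD1 data set's own, at B3LYP-D3/TZVP; the set tied each saddle point to its reaction by a trained classifier and reports no path followed from any of them at a DFT level; bond orders and charges are ours, at B3LYP-D3(BJ)/def2-SVP on its geometries. The data set lists step 1 in the opposite direction: there the side told here as the reactant is listed as the product, and the barrier told here is counted from the data set's own energies of the saddle point and of that side. The calculation finds a barrier of 71.1 kcal/mol for step 1. Next to it stands a reaction energy of -18.3 kcal/mol for step 1. The way back has a reverse barrier of 89.4 kcal/mol for step 1.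

What does the ring of reacting atoms look like at that saddle point? The optimised structure has C5-C6 at 2.34 Å and C5-C8 at 2.14 Å at the saddle point of step 1. On the words used next: charges are IAO charges and bond orders are Wiberg bond orders in the IAO basis, at B3LYP-D3(BJ)/def2-SVP on the data set's geometries. By that measure the methyl carbon is held by C5-C6 with a bond order of 0.30 at the saddle point of step 1 and C5-C8 with a bond order of 0.44. The two bonds of the carbon frame come out as C1-C8 with a bond order of 1.67 and C6-C1 with a bond order of 1.06.

Before the labels are carried into the next step, a word on what they are worth. One atom, one label, from the first structure to the last: that is our bookkeeping. Among like atoms of a molecule the calculations do not say which one carries a label on.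

In step 2 C6-C4 forms. In the diene C6 and C4 are the two termini, with C1 and C8 between them. A bond between the termini closes a ring of these four carbons. The product is `CC1=C(C)C(N)(N)C1`, with labels `C[C:1]1=[C:8]([CH3:5])[CH2:4][C:6]1(N)N`. Read round the ring: C1 is bonded to C8, C8 to C4, C4 to C6 and C6 to C1. C6 has its two amino groups and is saturated, C4 is a ring methylene, and C1 and C8 each carry a methyl group. C6-C1 drops to a single bond, C1-C8 rises to a double bond, and C8-C4 drops to a single bond. The ring is a cyclobutene with its one double bond between the two methyl-bearing carbons.

At the saddle point of this step the reacting atoms form a ring of four atoms too. What is the distance between the two termini there? The computed geometry shows a C6-C4 distance of 2.22 Å at the saddle point of step 2. In the bond orders the new bond appears as C6-C4 with a bond order of 0.47. Round the rest of the ring come C6-C1 with a bond order of 1.17, C1-C8 with a bond order of 1.56 and C8-C4 with a bond order of 1.29. For the ring closure the computed result is a barrier of 40.9 kcal/mol for step 2. Its energy balance is a reaction energy of 14.5 kcal/mol for step 2. The way back, the opening of the ring, has a reverse barrier of 26.4 kcal/mol for step 2.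

All three structures are isomers: each step has one molecule on either side. With the last structure reached, the labels allow one statement on the whole chain. From the first structure to the last, by the labels: C5-C8 and C6-C4 are there at the end and were not at the start; C5-C6 was there at the start and is not at the end.

How do the two steps look when they are laid end to end? The data set computed each step by itself, as a separate entry. Laying them end to end is our doing: one entry's product is the next entry's reactant, and its energies in the two entries agree within 0.05 kcal/mol. Nothing in the numbers says that a molecule would take this road.

The first group of numbers is about the tops of this road. Step 1 has the largest barrier, 71.1 kcal/mol, which is also the largest rise to any later saddle point: judged by electronic energy, it is the slowest step of this chain. In heights, no point of this chain lies higher than the saddle point of step 1, 71.1 kcal/mol above the starting molecule.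

The second group is about where this road comes out and how the height of the second saddle point is made up. The end of this chain lies 3.8 kcal/mol below the starting molecule. For the second saddle point, the saddle point of step 2 lies 22.6 kcal/mol above the starting molecule: the product of step 1 lies 18.3 kcal/mol below the starting molecule, and step 2's barrier of 40.9 kcal/mol comes on top of that.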